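`[CH2:1]1[N:4]([CH2:6][CH2:2][N:5]([CH2:8]1)[C:7](/C=C/C=C/c1c([N+]([O-])=O)cccc1)=[O:3])C1CCCC1`

The part that moves is the six-membered ring C2-C6-N4-C1-C8-N5, with its two nitrogens opposite each other, in this molecule: `[CH2:1]1[N:4]([CH2:6][CH2:2][N:5]([CH2:8]1)[C:7](/C=C/C=C/c1c([N+]([O-])=O)cccc1)=[O:3])C1CCCC1`. What happens here is a piperazine ring leaving its chair. Four methylene groups, C2, C6, C1 and C8, form the sides of the ring, and the two nitrogens carry everything else. The neural network potential OrbMol v2 yielded both energies and geometries. On N4 sits a cyclopentyl group, a five-membered carbon ring joined directly to the nitrogen. On N5 sits the carbonyl carbon C7, double bonded to O3, which makes this end of the ring an amide. From C7 a chain of two carbon-carbon double bonds runs out to a benzene ring, and that ring bears a nitro group on the carbon beside the chain. This whole arm hangs on the ring through C7-N5. The drawing leaves several questions open. What form does the ring reach when it leaves the start? How much pucker does it carry along the way? Does the amide unit tilt at N5 at the top of the path? What does the passage cost, and does either end lie below the other? From the chair the ring moves to a boat-like form. The total pucker of the ring reads 0.55 Å in the transition structure, against 0.51 Å in the chair and 0.70 Å in the boat-like form. The tilt about C7-N5, counted from flat, measures about 5° at the transition state. The potential aims to copy ωB97M-V with def2-TZVPD. The energies now complete the walk. The zero is the starting minimum, in gas-phase electronic energy. Going from start to end, the ring climbs over a barrier of 5.9 kcal/mol. The barrier is that of one initial conformer. The end minus the start is 0.3 kcal/mol, too little to call one the lower. The step ends short of the other chair, which was left out.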